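`C1COC([Se:1]C2OCCO2)O1.FC(F)(F)[C:9](=[O:2])[O:4][OH:8]`

The bonds to be made and broken are Se1-O8, H8-O2, O8-H8 and O8-O4, with their heavy atoms labelled in the reaction as drawn: `C1COC([Se:1]C2OCCO2)O1.FC(F)(F)[C:9](=[O:2])[O:4][OH:8]>>C1COC([Se:1](C2OCCO2)=[O:8])O1.FC(F)(F)[C:9]([OH:2])=[O:4]`. As drawn, from left to right, this step is an oxidation of a selenide to the selenoxide by a peracid. On the left stands the selenide `C1COC([Se:1]C2OCCO2)O1`, in which Se1 has two carbons as its neighbours. Each of these carbons is a ring member: the ring has five atoms, two oxygens and three carbons, and the carbon bonded to Se1 lies between the two ring oxygens and carries one hydrogen. The two rings on Se1 are alike as drawn. The partner of the selenide is the peracid `[O:2]=[C:9]([O:4][OH:8])C(F)(F)F`. In it, C9 carries a trifluoromethyl group, a double bond to O2 and a single bond to O4; O4 is bonded to O8, and O8 carries H8. On the right stand the selenoxide `[O:8]=[Se:1](C1OCCO1)C1OCCO1` and trifluoroacetic acid `[O:4]=[C:9]([OH:2])C(F)(F)F`. Se1-O8 is a new bond, drawn double, and it gives Se1 three neighbours. H8-O2 is a new bond too, and it makes O2 the hydroxyl oxygen of the acid. O8-O4 and O8-H8 are gone: O8 passes from O4 to Se1, and H8 passes from O8 to O2. C9-O2 drops to a single bond, and O4-C9 rises to a double bond. Neither side carries a formal charge as drawn. A reaction energy is the difference between the separate, relaxed molecules of the two sides; electronic energies in the gas phase are used throughout; one set of geometries, optimised at B3LYP-D3(BJ)/def2-SVP, serves both levels. The reaction energy of this step is -28.1 kcal/mol at B3LYP-D3(BJ)/def2-SVP, -31.1 kcal/mol at ωB97M-V/def2-TZVP, a shift of -3.0 kcal/mol. Within the class, over 47 counted steps, shifts run from -6.0 kcal/mol to -3.7 kcal/mol in eight cases of ten, with a median of -5.1 kcal/mol; this step is among those counted and lies over that span. With a further step of this class in hand, the class's rule gives that step's reaction energy at ωB97M-V/def2-TZVP as the one at B3LYP-D3(BJ)/def2-SVP less 5.1 kcal/mol, with a margin of 1.4 kcal/mol, that span's farthest reach from its median; the margin is on the shift between the two levels alone, not on how accurate either level is. On this step: -28.1 kcal/mol less 5.1 kcal/mol gives -33.2 kcal/mol, against -31.1 kcal/mol at ωB97M-V/def2-TZVP, a gap of 2.1 kcal/mol, outside the margin; the rule aside, 3.0 kcal/mol separates the value at B3LYP-D3(BJ)/def2-SVP from the value at ωB97M-V/def2-TZVP.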